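The question is which bonds change in the step `C[S@:4](=[O:6])[CH2:5]/[CH:9]=[CH:1]/c1ccc(Cl)cc1>>C[S:4][O:6][C@@H:1](c1ccc(Cl)cc1)[CH:9]=[CH2:5]`, and where its barrier stands in its class.

As drawn, from left to right, this step is a [2,3]-sigmatropic rearrangement of an allylic sulfoxide or selenoxide (the Mislow-Evans type).

The bond C1-O6 forms and the bond C5-S4 breaks. The reactant `C[S@:4](=[O:6])[CH2:5]/[CH:9]=[CH:1]/c1ccc(Cl)cc1` is a sulfoxide: S4 carries a methyl group, O6 and the methylene carbon C5, and it is the stereocentre of the molecule. C5 is joined to C9, the inner carbon of the C1-C9 double bond, which is drawn trans. C1, the outer end of that double bond, bears one hydrogen and a para-chlorophenyl group. In the product `[CH2:5]=[CH:9][C@@H:1]([O:6][S:4]C)c1ccc(Cl)cc1`, O6 bridges C1 and S4, and C1 is the stereocentre, with its hydrogen, the para-chlorophenyl group, O6 and C9 around it. S4 there has two single bonds, to O6 and to the methyl group. The S4-O6 bond drops to a single bond, the C1-C9 bond drops to a single bond, and the C9-C5 bond rises to a double bond, with C5 as a terminal methylene end. At the saddle point the reacting atoms C1, C9, C5, S4 and O6 form a ring of five atoms.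

Every structure stays as optimised in the gas phase; a solvent model changes the energy alone; as its zero a barrier has the reactant at its lowest located minimum; every barrier here is an electronic energy at B3LYP-D3(BJ)/def2-SVP. In the gas phase this step's barrier is 13.3 kcal/mol; in a conductor-like polarizable continuum model of toluene it is 14.6 kcal/mol; the shift with the change of medium is +1.3 kcal/mol. Taking the 157 counted steps of the class together, eight of ten shifts lie from +1.0 kcal/mol to +1.8 kcal/mol, around a median of +1.5 kcal/mol; this step belongs to those counted and lies within that span. Turning to a further step of this class, the estimate of the barrier in the conductor-like model of toluene is the value in the gas phase plus 1.5 kcal/mol, the margin being 0.5 kcal/mol (so far does the span reach from its median); what the margin covers is the shift's spread among the counted steps, not a model's error. On the present step 13.3 kcal/mol plus 1.5 kcal/mol comes out at 14.8 kcal/mol, beside 14.6 kcal/mol computed in the conductor-like model of toluene; the two lie 0.2 kcal/mol apart, inside the margin; with nothing added the gap would be 1.3 kcal/mol. On the same geometries the more reliable ωB97M-V/def2-TZVP gives this step a gas-phase barrier of 26.3 kcal/mol.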